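On seeing `C[CH2:4]/[CH:6]=[N:1]\[NH:8]N(C)C` set beside its products `C[CH3:4]` and `[CH-:6]=[N+:1]=[N:8]N(C)C`, the forecaster thought of a hydrogen shift coupled to a fragmentation, passing through a cyclic array. The drawn structures show what has to happen. H8 sits on N8, the nitrogen that carries the dimethylamino group. N8 is joined to N1, N1 is doubly bonded to C6, and C6 carries the methylene carbon C4 of the ethyl group. In the products the former H8 is found on C4, which has left as part of ethane, and the remaining chain runs from C6 through N1 to N8 with formal charges on C6 and N1. The N8-H8 bond breaks, the C4-C6 bond breaks, and the C4-H8 bond forms. The reacting atoms H8, N8, N1, C6 and C4 close a ring of five atoms at the transition state.

The forecaster reasoned that a ring of this size would be an uncomfortable arrangement for passing a hydrogen from nitrogen to carbon. It reasoned that the orbitals would be poorly aligned for the transfer. The dimethylamino group was thought to give some help by supporting the positive character developing on N1, but the forecaster judged that this help could not make up for the loss of a carbon-carbon single bond and a nitrogen-hydrogen bond. A very high barrier was therefore expected. The forecaster also argued that the charged product fragment should lie well above the hydrazone in energy. From this it inferred that the transition state should look like the products. The breaking carbon-carbon bond was expected to be well stretched, and the new bond from carbon to hydrogen was expected to be already fairly short.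

The geometry of the saddle point comes next, starting with the bond that carries the hydrogen to carbon. The optimised structure has C4-H8 measuring 1.36 Å at the transition state, to be set against C4-H8 measuring 1.10 Å at the product end of the path. The blind forecast of 1.45 Å for C4-H8 at the transition state was 0.09 Å too long, which counts as a hit. The bond that releases the ethyl group starts with C4-C6 measuring 1.51 Å at the reactant end of the path, and the saddle point shows C4-C6 measuring 2.35 Å at the transition state. On this separation, the forecast of 2.15 Å for C4-C6 was 0.20 Å too short. The third bond of the set is the one from nitrogen to hydrogen, with N8-H8 measuring 1.02 Å at the reactant end of the path and N8-H8 measuring 1.30 Å at the transition state. The saddle point is characterised by a single imaginary frequency of 1422i cm-1. What moves in that mode can be divided among the three bonds: of the stretching of the three forming and breaking bonds in the imaginary mode, C4-H8 makes up 52%, and of the stretching of the three forming and breaking bonds in the imaginary mode, N8-H8 makes up 47%. For the carbon-carbon bond, of the stretching of the three forming and breaking bonds in the imaginary mode, C4-C6 makes up 1%.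

Lengths alone do not tell how much bonding is left, and bond orders are the next thing to ask for. Throughout, by bond order is meant the Wiberg bond order in the IAO basis, by charge the IAO charge, at B3LYP-D3(BJ)/def2-SVP. The analysis finds C4-H8 with a bond order of 0.49 at the transition state and N8-H8 with a bond order of 0.43, beside C4-C6 with a bond order of 0.35. The link between the two nitrogens appears as N8-N1 with a bond order of 1.17. Expressed as progress, C4-H8 has covered 51% of the way to its product bond order, and N8-H8 has covered 51% of the way to its product bond order. For the fragmenting bond, C4-C6 has covered 66% of the way to its product bond order. Over the set, on average the three forming and breaking bonds stand at 56% of their change in bond order, and the same analysis yields a synchronicity of 0.91 at the transition state. Along the path the bonds change in one stage. As to where the saddle point lies between the two ends, the blind forecast that the transition state would be late does not hold: this is a central transition state.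

The charges on the migrating hydrogen and on the carbon receiving it can be followed as well. The reactant has H8 with a charge of 0.23 e at the reactant end of the path and C4 with a charge of -0.26 e. The saddle point has H8 with a charge of 0.17 e at the transition state and C4 with a charge of -0.37 e.

What remains is the energy. As a convention, energies are given in electronic energy at ωB97M-V/def2-TZVP//B3LYP-D3(BJ)/def2-SVP in the gas phase, unless something else is named, and a barrier is counted from the minimum at the reactant end of the path. The two ends of the path are separated by a 46.1 kcal/mol reaction energy in electronic energy between the minima at the two ends of the path at ωB97M-V/def2-TZVP//B3LYP-D3(BJ)/def2-SVP in the gas phase. The height of the saddle point was evaluated with three functionals on one geometry. The functional of the geometry itself yields a barrier of 82.0 kcal/mol in electronic energy above the minimum at the reactant end of the path at B3LYP-D3(BJ)/def2-SVP in the gas phase. A second functional with the triple-zeta basis leads to a barrier of 89.8 kcal/mol in electronic energy above the minimum at the reactant end of the path at M06-2X/def2-TZVP//B3LYP-D3(BJ)/def2-SVP in the gas phase. The reference value of the text is a barrier of 89.3 kcal/mol in electronic energy above the minimum at the reactant end of the path at ωB97M-V/def2-TZVP//B3LYP-D3(BJ)/def2-SVP in the gas phase. The blind forecast of 62.0 kcal/mol for the barrier in electronic energy above the minimum at the reactant end of the path at ωB97M-V/def2-TZVP//B3LYP-D3(BJ)/def2-SVP in the gas phase was 27.3 kcal/mol too low.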